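Student: One saddle point, yet I keep seeing several different barriers quoted for it; which one is the barrier?

Tutor: Let us begin with the bonds in `COC(=O)C[C:6]1([N+:7](=[O:1])[O-:8])CC[CH2:4]1>>COC(=O)C[C:6]1=[CH:4]CC1.[N:7](=[O:1])[OH:8]`: H4-O8 has to form, while H4-C4 and C6-N7 have to break. The step drawn here, read from left to right, is a five-centre loss of nitrous acid from a nitroalkane. Now read the drawing patiently. C6 is a ring carbon that carries the nitro group and the side chain with the methyl ester, and C4 is its ring neighbour, bearing H4. The ring of the reactant has four members, and the ring of the product has four as well. With the nitro group gone from C6 and H4 gone from C4, C4-C6 rises to a double bond, which gives `COC(=O)C[C:6]1=[CH:4]CC1`. N7, O1, O8 and H4 end up in `O=NO`.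

Two questions stand open. How high does the saddle point lie above the reactant? And how does that height depend on what we count and on the method we count it with?

To speak of heights at all we need one convention: unless the sentence names something else, read every energy as electronic energy at ωB97M-V/def2-TZVP on geometries from B3LYP-D3(BJ)/def2-SVP in the gas phase and every barrier as measured from the reactant at its lowest located minimum. On that convention the calculation gives the step a barrier that comes to 50.5 kcal/mol in electronic energy above the reactant at its lowest located minimum at ωB97M-V/def2-TZVP//B3LYP-D3(BJ)/def2-SVP in the gas phase.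

That is our starting figure. What becomes of it as we go from one kind of energy to the next? With the vibrations at their zero point, the step has a barrier that comes to 45.0 kcal/mol in electronic energy with zero-point energy above the reactant at its lowest located minimum at ωB97M-V/def2-TZVP//B3LYP-D3(BJ)/def2-SVP in the gas phase. Next on the ladder comes a barrier that comes to 45.4 kcal/mol in enthalpy above the reactant at its lowest located minimum at ωB97M-V/def2-TZVP//B3LYP-D3(BJ)/def2-SVP in the gas phase. The free energy of activation is the difference in Gibbs free energy between the saddle point and the reactant, the quantity that governs the rate of a step. For this step the harmonic treatment of the vibrations gives a barrier that comes to 44.1 kcal/mol in free energy (harmonic, 1 atm) above the reactant at its lowest located minimum at ωB97M-V/def2-TZVP//B3LYP-D3(BJ)/def2-SVP in the gas phase. Changing the treatment of the low modes gives a barrier that comes to 44.3 kcal/mol in free energy (low modes after Grimme, 1 atm) above the reactant at its lowest located minimum at ωB97M-V/def2-TZVP//B3LYP-D3(BJ)/def2-SVP in the gas phase. Changing the standard state as well, the step has a barrier that comes to 44.3 kcal/mol in free energy (low modes after Grimme, 1 M) above the reactant at its lowest located minimum at ωB97M-V/def2-TZVP//B3LYP-D3(BJ)/def2-SVP in the gas phase.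

Now keep the geometries and vary the method. Keeping the structures of the saddle point and of the minima on both sides as B3LYP-D3(BJ)/def2-SVP gave them, the barrier in electronic energy above the reactant at its lowest located minimum in the gas phase is 47.9 kcal/mol at B3LYP-D3(BJ)/def2-SVP, 49.7 kcal/mol at B3LYP-D3(BJ)/6-31G(d), 50.6 kcal/mol at PBE0-D3(BJ)/def2-SVP, 52.7 kcal/mol at ωB97X-D/def2-SVP and 50.5 kcal/mol at ωB97M-V/def2-TZVP. One comparison keeps the functional and swaps the basis set: with B3LYP-D3(BJ)/def2-SVP as the reference, B3LYP-D3(BJ)/6-31G(d)//B3LYP-D3(BJ)/def2-SVP gives a barrier, counted from the reactant at its lowest located minimum, that is 1.8 kcal/mol higher, in electronic energy in the gas phase. Another swaps the functional: with B3LYP-D3(BJ)/def2-SVP as the reference, PBE0-D3(BJ)/def2-SVP//B3LYP-D3(BJ)/def2-SVP gives a barrier, counted from the reactant at its lowest located minimum, that is 2.7 kcal/mol higher, in electronic energy in the gas phase. A third swaps it again: with B3LYP-D3(BJ)/def2-SVP as the reference, ωB97X-D/def2-SVP//B3LYP-D3(BJ)/def2-SVP gives a barrier, counted from the reactant at its lowest located minimum, that is 4.8 kcal/mol higher, in electronic energy in the gas phase.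

Where does the step lead? It ends on a reaction energy that comes to 17.9 kcal/mol in electronic energy between the minima at the two ends of the path at B3LYP-D3(BJ)/def2-SVP in the gas phase. The same path ends on a reaction energy that comes to 15.7 kcal/mol in electronic energy between the minima at the two ends of the path at ωB97M-V/def2-TZVP//B3LYP-D3(BJ)/def2-SVP in the gas phase.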